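What did the forecaster make of the structures at first sight? The forecaster pictured an acetyl group that would shift from one carbon to another while a three-membered ring opens. The reaction is `C[C:8](=O)[C:4](C)(N)[CH:7]1C[CH:5]1C>>C[C:8](=O)[CH:5](C)C/[CH:7]=[C:4](/C)N`.

Which bonds change between the drawn structures? In the reactant `C[C:8](=O)[C:4](C)(N)[CH:7]1C[CH:5]1C`, C8 is the carbonyl carbon of the acetyl group. C4 carries a methyl group and an amino group. C7 and C5 are two corners of the cyclopropane ring, and C5 bears a methyl group. Between reactant and product C8-C4 breaks, C5-C7 breaks and C5-C8 forms. C4-C7 rises to a double bond. The product `C[C:8](=O)[CH:5](C)C/[CH:7]=[C:4](/C)N` is a single open-chain molecule. The four reacting atoms make a ring of four at the saddle point.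

How high did the forecaster expect the barrier to be? The forecaster reasoned that the amino nitrogen would support positive character growing on C4. It reasoned that the carbonyl oxygen would take up charge gathering on the migrating group. The forecaster thought that this polar help should reduce the cost of the shift. It thought, too, that moving a carbonyl carbon while the ring opens would demand distortion, and the barrier was guessed with both in mind.

What did it expect of the geometry? The forecaster reasoned that C8 would be shared between C4 and C5 at the saddle point. Both partial bonds to C8 were expected to be stretched and of like length, and the breaking one was expected to be slightly the shorter. The forecaster argued that the energy released would pull the transition state toward the reactant, while the ring opening would keep it near the middle.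

What does the saddle point look like in the calculation? Its geometry shows 1.99 Å for C5-C7 and 1.77 Å for C8-C4 and 2.02 Å for C5-C8 at the transition state. On the two bonds to C8: C8-C4 at the transition state, 1.77 Å, is shorter than C5-C8, 2.02 Å.

How far has each bond changed there? In what comes next, by bond order is meant the Wiberg bond order in the IAO basis, by charge the IAO charge, at B3LYP-D3(BJ)/def2-SVP on the data set's geometries. The calculation gives a C5-C7 bond order of 0.29 at the transition state, a C8-C4 bond order of 0.62 and a C5-C8 bond order of 0.50. For the bond that becomes double it gives a C4-C7 bond order of 1.14. As shares of the whole change: C5-C7 stands at 70% of its change in bond order, and C8-C4 stands at 34% of its change in bond order. For the new bond, C5-C8 stands at 52% of its change in bond order. On the two breaking bonds: at the transition state, C8-C4 is less advanced than C5-C7. Over all three, on average the three forming and breaking bonds stand at 52% of their change in bond order at the transition state.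

Where does the charge sit? The calculation puts 0.31 e on C8 and -0.17 e on C5. On the other two atoms it finds 0.08 e on C4 and 0.04 e on C7.

How are the energies counted? Here energies are given in electronic energy at B3LYP-D3/TZVP in the gas phase, unless something else is named, and a barrier is counted from the reactant as the data set optimised it on its own. The energies are the RGD1 data set's own, at B3LYP-D3/TZVP; the set assigned the saddle point to this reaction with a trained classifier and reports no path followed from it at a DFT level; bond orders and charges are ours, at B3LYP-D3(BJ)/def2-SVP on the data set's geometries. The data set lists this step in the opposite direction: the side told here as the reactant is the one that it lists as the product, and the barrier told here is counted from the data set's own energies of the saddle point and of that side.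

How high is the barrier? The calculation gives a 64.2 kcal/mol barrier in electronic energy at B3LYP-D3/TZVP in the gas phase (above the reactant as the data set optimised it on its own).

What does the step yield in energy? The calculation gives a reaction energy of -19.1 kcal/mol in electronic energy at B3LYP-D3/TZVP in the gas phase (between the molecules of the two sides, each as the data set optimised it on its own). For the way back it gives a reverse barrier in electronic energy at B3LYP-D3/TZVP in the gas phase (above the product as the data set optimised it on its own) that comes to 83.4 kcal/mol.

What became of the forecast, item by item? On the barrier: the blind forecast of 32.0 kcal/mol for the barrier in electronic energy at B3LYP-D3/TZVP in the gas phase (above the reactant as the data set optimised it on its own) was 32.2 kcal/mol too low. On the breaking bond to C8: the blind forecast of 2.05 Å for C8-C4 at the transition state was 0.28 Å too long. On the forming bond to C8: the forecast of 2.25 Å for C5-C8 was 0.23 Å too long. On the position of the saddle point: the blind forecast that the transition state would be central holds: this is a central transition state.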